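Faced with `C=[CH:3][C:2](N)=[C:5]=O>>C=[C:3]=[C:2](N)[CH:5]=O`, the forecaster thought of a hydrogen moving within one molecule from a vinyl carbon to a ketene carbon. In the drawing, C3 bears H3 and a terminal methylene carbon, C2 bears the amino group, and C5 bears the oxygen; C3 and C5 are both joined to C2. Going from left to right, C5-H3 forms and C3-H3 breaks. In the same step C2-C3 rises to a double bond and C2-C5 drops to a single bond. All heavy atoms keep their neighbours. On the right, the methylene carbon, C3 and C2 form a cumulated row, and C5 carries the former H3 and the oxygen as an aldehyde carbon.

The forecaster reasoned that H3 would have to cross C2 through a four-membered cycle of C3, C2, C5 and H3. It reasoned that such a cycle would be poorly suited to the shift in its orbitals, and that this geometry would set the barrier above all. Some lowering was expected from the amino group on C2, which should push electron density toward the ketene end and the forming allene. The forecaster thought that C5 should also take up hydrogen readily, its in-plane orbital being electrophilic. It judged that the four-centre geometry would still dominate.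

For the balance of the two ends, the forecaster argued that a ketene and an ordinary alkene would be traded for an allene and a conjugated aldehyde. It expected a new carbon-oxygen double bond to offset the cost of the allene, and conjugation of the amino group with the aldehyde to replace what the ketene end would give up, but both premises are mistaken: the ketene already has that double bond, and the amino group and the aldehyde, both on C2, are only cross-conjugated. The forecaster concluded that the step should have little driving force either way. The transition state should then lie near the midpoint of the path, with H3 roughly equidistant from C3 and C5. C3-H3 was thought to be slightly the shorter of the two, because C5 should lie farther away in the ring. From these considerations the forecaster inferred a value for the barrier and a length for each of the two bonds to H3.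

In the calculation, along the path the bonds change in one stage. The bond to be broken starts from a C3-H3 distance of 1.10 Å at the reactant end of the path. Next comes a C3-H3 distance of 1.43 Å at the transition state. The forecast of 1.40 Å for C3-H3 was 0.03 Å too short, which counts as a hit. The bond to be formed arrives in the product structure with a C5-H3 distance of 1.11 Å at the product end of the path. On the way there the optimised geometry has a C5-H3 distance of 1.43 Å at the transition state. The forecast of 1.48 Å for C5-H3 was 0.05 Å too long, which counts as a hit. Set side by side, C5-H3 at the transition state, 1.43 Å, and C3-H3, 1.43 Å, are about the same.

The height of the climb is the next question, and barriers are counted from the minimum at the reactant end of the path; unless something else is named they are given in electronic energy, in the gas phase, at ωB97M-V/def2-TZVP//B3LYP-D3(BJ)/def2-SVP. Across the three levels, the barrier in electronic energy above the minimum at the reactant end of the path in the gas phase, always with the saddle point and the minima on both sides as optimised at B3LYP-D3(BJ)/def2-SVP, comes to 54.8 kcal/mol at B3LYP-D3(BJ)/def2-SVP, 61.6 kcal/mol at M06-2X/def2-TZVP and 60.5 kcal/mol at ωB97M-V/def2-TZVP. The blind forecast of 58.0 kcal/mol for the barrier in electronic energy above the minimum at the reactant end of the path at ωB97M-V/def2-TZVP//B3LYP-D3(BJ)/def2-SVP in the gas phase was 2.5 kcal/mol too low. The step as a whole comes with a 5.1 kcal/mol reaction energy in electronic energy between the minima at the two ends of the path at ωB97M-V/def2-TZVP//B3LYP-D3(BJ)/def2-SVP in the gas phase. At this level the step is more uphill than the forecast of little driving force either way suggested.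

For what remains on the electrons, charges are IAO charges and bond orders are Wiberg bond orders in the IAO basis, at B3LYP-D3(BJ)/def2-SVP. The migrating atom appears as H3 with a charge of 0.14 e at the reactant end of the path, and then as H3 with a charge of 0.08 e at the transition state. The carbon it leaves appears as C3 with a charge of -0.14 e at the reactant end of the path, and then as C3 with a charge of -0.04 e at the transition state. The two bonds to the migrating atom show C3-H3 with a bond order of 0.43 and C5-H3 with a bond order of 0.42. The carbon frame shows C2-C3 with a bond order of 1.38 and C2-C5 with a bond order of 1.19. As for progress, C5-H3 has covered 47% of the way to its product bond order, and C3-H3 has covered 54% of the way to its product bond order. The two forming and breaking bonds have made 51% of their change in bond order on average. The blind forecast that the transition state would be central holds: the transition state is central.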